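Start at the reactant end of the path, where every bond is still as drawn in the bicycle `CCO[C:5]1=[C:7](C(=O)OC)[C@H:9]2O[C@@H:8]1[CH:6]=[CH:2]2`. Written out with its labels, the whole step is `CCO[C:5]1=[C:7](C(=O)OC)[C@H:9]2O[C@@H:8]1[CH:6]=[CH:2]2>>CCO[C:5]#[C:7]C(=O)OC.o1[cH:9][cH:2][cH:6][cH:8]1`. As drawn, from left to right, this step is a retro-Diels-Alder loss of an alkyne from a 7-oxanorbornadiene to a furan.

Reading the starting material the way I read any bicycle on a route plan, I go round the carbons. Six of them make up the main ring: C5, C7, C9, C2, C6 and C8, and C8 closes back onto C5. An oxygen bridges C8 and C9, the two bridgehead carbons. That bridge divides the molecule into two five-membered rings, which share it. One ring holds the C5-C7 double bond and the other holds the C2-C6 double bond.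

The two double bonds carry different groups. C2 and C6 bear one hydrogen each and nothing else. C5 bears an ethoxy group, attached through its oxygen, and C7 bears a methyl ester, attached through its carbonyl carbon. Each bridgehead, C8 and C9, carries one hydrogen beside the bridging oxygen. C8 is bonded to the ethoxy carbon C5, and C9 is bonded to the ester carbon C7.

Now the bookkeeping for the step. Two bonds break, C9-C7 and C8-C5, and no bond forms between atoms that were apart. One molecule goes in and two come out.

The first piece to leave is the C5 and C7 pair, with its ethoxy group and its methyl ester. C5-C7 rises to a triple bond, which gives the alkyne `CCOC#CC(=O)OC`, with the ethoxy group on one end, the ester on the other, and no hydrogen on either alkyne carbon.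

The atoms left behind are C9, C2, C6, C8 and the bridging oxygen, and they make up the five-membered ring of the furan `[cH:6]1[cH:2][cH:9]o[cH:8]1`. In that ring C9-C2 rises to a double bond, C6-C8 rises to a double bond, and C2-C6 drops to a single bond. The oxygen keeps its bonds to C8 and C9, and each of the four ring carbons keeps its one hydrogen. No hydrogen moves anywhere in the step, and the ethoxy group and the ester stay as they are.

At B3LYP-D3(BJ)/def2-SVP in the gas phase: electronic energies, counted from the minimum at the reactant end of the path; a bond's progress is the share made of its change in Wiberg bond order between the path's two ends. This step's barrier is 41.7 kcal/mol and its reaction energy +21.4 kcal/mol. The saddle point has C9-C7 at 2.24 Å (bond order 0.32) and C8-C5 at 2.16 Å (bond order 0.35). The 90 steps of its class, computed alike, have a median of 60% for how far the two breaking bonds have come at the saddle point, and eight of ten lie between 59% and 62%; here it is 65% on the mean: this step lies over the upper end of that span. Cut in two at their median reaction energy, +11.2 kcal/mol, these steps stand so: the less uphill half has its saddle points at a median of 60%, the other half at 61%: within a point of each other: in this class the two halves do not part; this step is of the more uphill half. Three classes, computed alike and ordered by their median reaction energies, each with that median and, behind it, the median of how far the bonds have come at its saddle points: a 1,3-dipolar cycloaddition of an azomethine ylide to an alkyne, 123 steps: -67.2 kcal/mol, 21%; a 1,3-dipolar cycloaddition of an azide to an alkene, 434 steps: -21.0 kcal/mol, 35%; this step's class, 90 steps: +11.2 kcal/mol, 60%. A next step of this step's class has 2 points to allow for around the class's median: eight of ten or more of its steps keep within that.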